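Which bonds change in `[H]/[N:8]=[N:7]\[C:5](=C)[CH2:3]C>>[H]/[N:8]=[N+:7](\[C-:5]=C)[CH2:3]C`, and how high is the barrier of this step? C5 is an alkene carbon: it holds a terminal methylene group through a double bond, an ethyl group through the methylene carbon C3, and N7 through a single bond. N7 is the inner nitrogen of a diazene unit, double-bonded to N8, and N8 carries the one hydrogen of that unit. All atoms of the reactant are neutral as drawn. What changes in this step is this: a carbon-nitrogen bond forms and a carbon-carbon bond breaks; the class of this step holds steps that start from one molecule, taken from two public data sets and computed anew, that share one pattern of such changes with it. For the class it counts which bonds change and which of them share an atom, nothing else in the molecule; no member has more than 10 non-hydrogen atoms. C3 is the carbon that changes partners: C3-C5 breaks and C3-N7 forms. C5 and N7 are neighbours in the reactant, so the ethyl group passes from one end of C5-N7 to the other in the same step. At the saddle point, C3, C5 and N7 form a three-membered ring, and N8 lies outside it. What is new in the product `[H]/[N:8]=[N+:7](\[C-:5]=C)[CH2:3]C` is the ethyl group on N7, which now bears a formal positive charge and has three neighbours, C3, C5 and N8, while C5, bonded to N7 and to the terminal methylene group alone, bears a formal negative charge. Both barriers are electronic energies in the gas phase, counted from the minimum at the reactant end of the path, on geometries from B3LYP-D3(BJ)/def2-SVP. Between B3LYP/def2-SVP and B3LYP-D3(BJ)/def2-SVP this step's barrier moves by +0.1 kcal/mol: from 80.0 kcal/mol to 80.1 kcal/mol. In its class, 297 steps computed alike, the same change comes to -0.3 kcal/mol in the median and to between -1.0 kcal/mol and +0.4 kcal/mol in eight of ten: this step lies inside that span. In the median the class hardly moves, by -0.3 kcal/mol: what matters is the allowance; take the barrier at B3LYP/def2-SVP of a next step computed alike and add the median of its class; the barrier at B3LYP-D3(BJ)/def2-SVP should lie within 0.7 kcal/mol of that: it held in eight of ten or more of these steps. This step's own barriers, 80.0 kcal/mol at B3LYP/def2-SVP and 80.1 kcal/mol at B3LYP-D3(BJ)/def2-SVP, differ by 0.1 kcal/mol; once the median is added the distance is 0.4 kcal/mol (the sum: 79.7 kcal/mol): within the allowance; here the barrier at B3LYP/def2-SVP taken as it is lies nearer than the sum. This step is one of the 297 steps counted. On the same geometries the more reliable ωB97M-V/def2-TZVP gives this step a barrier of 87.3 kcal/mol.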